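We begin with the groups next to the metal, and here is the step on the board: `COC1=CC(=O)C(C)=C(C[C:4](C)=[O:5])C1=O.[RuH:3]<-1<-2<-3<-4<-5<-6(<-[cH]7[cH]1[cH]2[cH]5[cH]4[cH]73)[N](CC[NH2:6]6)S(=O)(c1ccc(cc1)C)=O>>COC1=CC(=O)C(C)=C(C[C@H:4](C)[OH:5])C1=O.[Ru:3]<-1<-2<-3<-4<-56([NH:6]CC[N]6S(c6ccc(cc6)C)(=O)=O)<-[cH]6[cH]5[cH]4[cH]3[cH]1[cH]62`. In the starting complex Ru3 bears benzene and a tosylated ethylenediamine, and Ru3 also holds H3, while H6 sits on N6 of that diamine. The other partner is a ketone, C4 with O5 and a methyl group, joined by a methylene group to a quinone ring that carries methoxy and methyl groups. What happens here is the reduction of a carbonyl group by a ruthenium hydride and the amine bound beside it. In the drawing C4-H3 and O5-H6 form while Ru3-H3 and N6-H6 break. Both energies and geometries are those of a neural network potential, OrbMol v2. At the start and at the end the two drawn molecules lie together as a single complex.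

The forecaster saw the structures, the type of step, the method and a remark on the start, but no number. The forecaster reasoned that the electron-rich arene and the sulfonamide-bearing diamine pushed H3 off the metal, while H6 on N6 was acidic enough to hydrogen-bond to O5, which set up a six-membered outer-sphere ring with no need for the ketone to sit on the metal. It expected one concerted, asynchronous saddle point, with O5 polarised by H6 as H3 moved onto C4 and the hydride transfer running ahead of the proton. It judged the ketone an unconjugated aliphatic methyl ketone, less electrophilic than an aryl ketone (a mistake, as an aliphatic ketone is usually the more electrophilic of the two) but with no conjugation to lose, and it reasoned that the methylene group and the quinone added little hindrance, which from a hydrogen-bonded encounter minimum pointed to a modest intrinsic barrier. On the energy change, it weighed the strong new bonds from H3 to C4 and from H6 to O5 against the lost metal hydride and N6 proton, and it judged that the unsaturated metal amide gained from donation by the deprotonated nitrogen and from the sulfonamide, with the alcohol probably still hydrogen-bonded to it. It expected from that balance a step almost even in energy or a little uphill. Finally, it reasoned that a slightly late saddle point left the bond from H3 to C4 only partly formed, and that the bond from Ru3 to H3 stretched only a little from its usual length, as the hydride stayed strongly attached to the soft metal.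

Now we put the calculation on the board. OrbMol v2 was fitted to ωB97M-V/def2-TZVPD; a small network trained at that level on similar steps corrected its electronic energies. Zero-point energy is not part of the electronic energies, and a hydrogen moves in this step. The zero is the starting minimum, in gas-phase electronic energy. First we write a barrier that comes to 20.6 kcal/mol. The start is one located arrangement of the partners, in one conformer, which need not be the lowest. The second minimum sits 4.6 kcal/mol above the first, and beside it goes an activation barrier of 16.0 kcal/mol for the way back. The forecast of 9.0 kcal/mol for the barrier was 11.6 kcal/mol too low. On end minus start the forecaster gave 2.0 kcal/mol, which is 2.6 kcal/mol too low.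

Where are the two hydrogens on the way over? Ru3-H3 stands at 1.91 Å at the transition state, and C4-H3 stands at 1.22 Å at the saddle point. N6-H6 stands at 1.16 Å at the saddle point, and O5-H6 is 1.36 Å in the transition state. The hydride still bridges metal and carbon at the saddle point, nearer to carbon, while the proton is on the move. The guess of 1.50 Å for C4-H3 at the saddle ended up 0.28 Å too long, and on Ru3-H3 in the transition state the forecaster offered 1.72 Å, which is 0.19 Å too short. What about the frame around them? At the transition state O5-C4 stands at 1.33 Å, and Ru3-N6 is 2.08 Å at the transition state. At the saddle point the angle Ru3-H3-C4 comes to 142°, and the angle N6-H6-O5 measures 162° in the transition state. No bond lengths are given for the start and the end, as too few were checked. We add one line on the path itself: a stop on the way, at an ion pair in which only the hydride has moved, is not ruled out by this method, and it would mean a second saddle point. The other steps of the cycle were left out.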